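How high is the barrier of this ring closure, and which number gets to be called the barrier?

Look first at the groups on the reacting atoms in `CO/[C:2](=[CH:3]\CCC[CH:4]=[CH2:9])[CH:7]=[CH2:5]>>CO[C:2]1=[CH:7][CH2:5][CH2:9][C@@H:4]2CCC[C@H:3]21`. A methoxy group sits on C2, which is double-bonded to C3 and single-bonded to C7. C7 is double-bonded to the terminal carbon C5. From C3 a chain of three methylene groups runs to C4, and C4 is double-bonded to the terminal carbon C9. Two bonds form, C3-C4 and C5-C9. C2-C7 rises to a double bond, while C3-C2, C7-C5 and C4-C9 each drop to a single bond. The product `COC1=CCC[C@@H]2CCC[C@@H]12` carries a six-membered ring fused to a five-membered ring. As drawn, from left to right, this step is an intramolecular Diels-Alder reaction. The saddle point on this path has a trans ring fusion.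

What would one expect from these structures alone? The forecaster reasoned that the methoxy group on C2 should lower the barrier relative to a bare diene. The forecaster reasoned that an alkene with no activating group would suit the diene electronically only in part. The short tether should force some twisting and imperfect overlap at the trans fusion. The forecaster expected a barrier a little above that of a simple intermolecular case with an activated partner. For the overall energy, the forecaster reasoned that turning two pi bonds into two sigma bonds should release a great deal. It thought the trans fusion would give a little of that back. It reasoned that the enol ether would lose conjugation with the former vinyl group.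

Now for the energies. Unless the sentence names something else, read every energy as electronic energy at ωB97M-V/def2-TZVP on geometries from B3LYP-D3(BJ)/def2-SVP in the gas phase and every barrier as measured from the reactant at its lowest located minimum. The calculation finds a barrier that comes to 27.9 kcal/mol in electronic energy above the reactant at its lowest located minimum at ωB97M-V/def2-TZVP//B3LYP-D3(BJ)/def2-SVP in the gas phase. The blind forecast of 27.0 kcal/mol for the barrier in electronic energy above the reactant at its lowest located minimum at ωB97M-V/def2-TZVP//B3LYP-D3(BJ)/def2-SVP in the gas phase turned out 0.9 kcal/mol too low, which counts as a hit.

The count can also start elsewhere, and then the same saddle point carries a barrier that comes to 25.2 kcal/mol in electronic energy above the minimum at the reactant end of the path at ωB97M-V/def2-TZVP//B3LYP-D3(BJ)/def2-SVP in the gas phase.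

Next comes the method. Level after level on the same structures (the saddle point and the minima on both sides, from B3LYP-D3(BJ)/def2-SVP), the barrier in electronic energy above the reactant at its lowest located minimum in the gas phase reads 22.6 kcal/mol at B3LYP-D3(BJ)/def2-SVP, 28.7 kcal/mol at ωB97X-D/6-311+G(d,p), 26.5 kcal/mol at ωB97X-D/def2-SVP and 27.9 kcal/mol at ωB97M-V/def2-TZVP. Each shift can also be stated on its own. With B3LYP-D3(BJ)/def2-SVP as the reference, ωB97X-D/6-311+G(d,p)//B3LYP-D3(BJ)/def2-SVP gives a barrier, counted from the reactant at its lowest located minimum, that is 6.1 kcal/mol higher, in electronic energy in the gas phase. Likewise, with B3LYP-D3(BJ)/def2-SVP as the reference, ωB97X-D/def2-SVP//B3LYP-D3(BJ)/def2-SVP gives a barrier, counted from the reactant at its lowest located minimum, that is 3.9 kcal/mol higher, in electronic energy in the gas phase.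

Solvent comes last. For the first solvent, the barrier, counted from the reactant at its lowest located minimum, moves by 0.7 kcal/mol on the way from the gas phase into a conductor-like polarizable continuum model of acetonitrile, at B3LYP-D3(BJ)/def2-SVP, in electronic energy: the two values count as about the same, and the barrier, counted from the reactant at its lowest located minimum, moves by 0.0 kcal/mol on the way from the gas phase into the SMD (solvation model based on density) continuum model of acetonitrile, at B3LYP-D3(BJ)/def2-SVP, in electronic energy: the two values count as about the same. For the second, the barrier, counted from the reactant at its lowest located minimum, moves by 0.4 kcal/mol on the way from the gas phase into a conductor-like polarizable continuum model of toluene, at B3LYP-D3(BJ)/def2-SVP, in electronic energy: the two values count as about the same, and the barrier, counted from the reactant at its lowest located minimum, moves by 0.2 kcal/mol on the way from the gas phase into the SMD (solvation model based on density) continuum model of toluene, at B3LYP-D3(BJ)/def2-SVP, in electronic energy: the two values count as about the same.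

That leaves where the step leads. The path has a reaction energy of -39.6 kcal/mol in electronic energy between the minima at the two ends of the path at B3LYP-D3(BJ)/def2-SVP in the gas phase. The step shows a reaction energy of -42.4 kcal/mol in electronic energy between the minima at the two ends of the path at ωB97M-V/def2-TZVP//B3LYP-D3(BJ)/def2-SVP in the gas phase. The product sits at a reaction energy of -39.7 kcal/mol in electronic energy between the reactant and the product, each at its lowest located minimum at ωB97M-V/def2-TZVP//B3LYP-D3(BJ)/def2-SVP in the gas phase. The blind forecast of -38.0 kcal/mol for the reaction energy in electronic energy between the reactant and the product, each at its lowest located minimum at ωB97M-V/def2-TZVP//B3LYP-D3(BJ)/def2-SVP in the gas phase turned out 1.7 kcal/mol too high, which counts as a hit.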